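How high is the barrier when this diene rearranges through a chair, and how high through a boat?

Let us take it patiently, and start with the drawing: `C/[CH:5]=[CH:7]/[CH2:4][CH2:2]/[CH:6]=[CH:8]/c1ccc(Cl)cc1`. Read along the chain from the left. A methyl group sits on C5, and C5 is double-bonded to C7. C7 is joined to the methylene carbon C4, C4 to a second methylene carbon, C2, and C2 to C6. C6 is double-bonded to C8, and C8 carries the para-chlorophenyl ring. So the two ends of the six-carbon stretch each hold one substituent, a methyl group on C5 and an aryl group on C8, while C4 and C2 in the middle carry hydrogen and nothing else.

Now the change. C5-C8 forms and C4-C2 breaks. C7-C4 rises to a double bond and C2-C6 rises to a double bond, while C5-C7 drops to a single bond and C6-C8 drops to a single bond. The reacting atoms form a ring of six atoms at the transition state.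

Both paths make and break these same bonds, so the fork lies in the shape of that ring alone. One path goes by way of a chair: `C/[CH:5]=[CH:7]/[CH2:4][CH2:2]/[CH:6]=[CH:8]/c1ccc(Cl)cc1>>C[C@@H:5]([CH:7]=[CH2:4])[C@@H:8](c1ccc(Cl)cc1)[CH:6]=[CH2:2]`. The other goes by way of a boat: `C/[CH:5]=[CH:7]/[CH2:4][CH2:2]/[CH:6]=[CH:8]/c1ccc(Cl)cc1>>C[C@@H:5]([CH:7]=[CH2:4])[C@H:8](c1ccc(Cl)cc1)[CH:6]=[CH2:2]`. In the chair path, at the saddle point, the six atoms of the ring lie roughly as in the chair form of cyclohexane; in the boat path they lie roughly as in its boat form. Compare the two product drawings. The configuration at C5 is written alike and the one at C8 is written the opposite way, so the two shapes give two different stereoisomers.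

What would one expect from the structures alone? The forecaster reasoned that the two allyl-like halves would stand eclipsed in the boat. It reasoned that the boat would bring the methyl group on C5 and the aryl group on C8 into closer proximity. The forecaster judged that the aryl group would widen the gap between the shapes slightly. The forecaster expected that the chair path would have the lower barrier, and it guessed a definite size for the gap.

For the energies that come next, here the level is ωB97M-V/def2-TZVP//B3LYP-D3(BJ)/def2-SVP in the gas phase, energies are told in electronic energy and a barrier is measured from the reactant at its lowest located minimum, save where something else is named. The blind forecast that the chair path would have the lower barrier holds: the barrier in electronic energy above the reactant at its lowest located minimum at ωB97M-V/def2-TZVP//B3LYP-D3(BJ)/def2-SVP in the gas phase on the chair path, 39.3 kcal/mol, is lower than that on the boat path, 47.5 kcal/mol. On the size of the gap, the blind forecast of 6.0 kcal/mol for the gap by which the chair path would lie below the other, both barriers taken in electronic energy above the reactant at its lowest located minimum at ωB97M-V/def2-TZVP//B3LYP-D3(BJ)/def2-SVP in the gas phase, came out 2.2 kcal/mol too small.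

Side by side, the barrier in electronic energy above the reactant at its lowest located minimum at ωB97M-V/def2-TZVP//B3LYP-D3(BJ)/def2-SVP in the gas phase of the chair path lies 8.2 kcal/mol below that of the boat path. The chair path is favoured over the boat path, of the paths computed.

Now look at the other end of each path, the two products drawn above. There, the reaction energy in electronic energy between the reactant and the product, each at its lowest located minimum at ωB97M-V/def2-TZVP//B3LYP-D3(BJ)/def2-SVP in the gas phase on the boat path, 5.0 kcal/mol, and that on the chair path, 5.1 kcal/mol, are about the same.

Where does each transition state stand along its path? The transition state is central in both paths.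

How the individual bonds have changed is the next question, and it needs a definition: by bond order is meant the Wiberg bond order in the IAO basis, by charge the IAO charge, at B3LYP-D3(BJ)/def2-SVP. Here the two shapes differ, for the synchronicity at the boat transition state, 0.66, is smaller than that at the chair transition state, 0.81. Within the boat, at the boat transition state, C4-C2 is further along than C5-C8.

Now for what the two paths share: the two paths are about the same in the mean share of their change in bond order that the two forming and breaking bonds have made, the charge on C5, the charge on C4, the charge on C2 and the charge on C8, all at the transition state.

The answer ends with a second pair of barriers: the barrier in electronic energy above the reactant at its lowest located minimum at B3LYP-D3(BJ)/def2-SVP in the gas phase on the boat path, 39.5 kcal/mol, is higher than that on the chair path, 33.9 kcal/mol.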